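The forecaster saw the two drawn molecules, the product, the bonds that change and the endo arrangement of a ring of six reacting atoms; it saw no energy, no length and no bond order. The reaction is `CO[c:3]1[cH:8][cH:5]o[cH:4]1.C/[CH:9]=[CH:7]/[N+](=O)[O-]>>CO[C:3]1=[CH:8][C@@H:5]2O[C@H:4]1[C@@H:9](C)[C@@H:7]2[N+](=O)[O-]`. Here partner A is `CO[c:3]1[cH:8][cH:5]o[cH:4]1`, which bears C3, C4, C5 and C8, and partner B is `C/[CH:9]=[CH:7]/[N+](=O)[O-]`, which bears C7 and C9. In partner A the methoxy group stands on C3, next to the ring carbon C4, while C5 lies on the other side of the ring oxygen. In partner B the nitro group stands on C7 and the methyl group on C9. As drawn, C4-C9 forms and C5-C7 forms. Inside the furan ring C3-C4 drops to a single bond, C5-C8 drops to a single bond, and C8-C3 rises to a double bond. In the alkene C7-C9 drops to a single bond.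

The forecaster reasoned that the methoxy group feeds electron density into the ring and makes C4 the most nucleophilic terminus. It reasoned that the nitro group pulls density out of the alkene, so that the remote carbon C9 should be the best acceptor. The contact between C4 and C9 was therefore expected to be the shorter of the two at the transition state, and the contact between C5 and C7 was expected to be considerably longer. The forecaster thought that the methyl group on C9 would resist the short contact, but that this would not reverse the picture. For the barrier, the forecaster argued that the stabilisation of the furan ring would have to be given up and that the polarity match of the two molecules would repay this only in part. The overall step was expected to release some energy. With one bond advanced and the other still long, the forecaster judged that the transition state would be central.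

The optimised saddle point, marked by a single imaginary frequency of 379i cm-1, is taken bond by bond. The bond next to the methoxy group comes out as C4-C9 at 1.90 Å at the transition state. On this distance, the forecast of 2.15 Å for C4-C9 is 0.25 Å longer than the calculated value. The other new bond appears as C5-C7 at 2.70 Å. The forecast of 2.60 Å for C5-C7 is 0.10 Å shorter than the calculated value and counts as a hit. The motion across the saddle point is divided between the two contacts: of the stretching of the two forming bonds in the imaginary mode, C4-C9 makes up 91%.

Energies need a convention: the level is ωB97M-V/def2-TZVP//B3LYP-D3(BJ)/def2-SVP in the gas phase and the energies are given in electronic energy, unless something else is named; a barrier is counted from the separated molecules. The orbitals of the separate molecules come into view here, and the gap from the HOMO of partner A to the LUMO of partner B at B3LYP-D3(BJ)/def2-SVP, 3.3 eV, is smaller than the gap from the HOMO of partner B to the LUMO of partner A at B3LYP-D3(BJ)/def2-SVP, 8.2 eV. Bringing both molecules into their shapes at the saddle point has a price, and the 14.4 kcal/mol of electronic energy to distort partner A, the 17.6 kcal/mol of electronic energy to distort partner B and the electronic interaction energy of -27.1 kcal/mol between them add up to the barrier of 4.9 kcal/mol in electronic energy above the separated molecules at B3LYP-D3(BJ)/def2-SVP in the gas phase. The choice of method matters for the height of the saddle point: on the geometries optimised at B3LYP-D3(BJ)/def2-SVP, the saddle point's and those of the minima on both sides, the barrier in electronic energy above the separated molecules in the gas phase comes to 4.9 kcal/mol at B3LYP-D3(BJ)/def2-SVP, 9.1 kcal/mol at B3LYP-D3(BJ)/def2-TZVP, 8.9 kcal/mol at ωB97X-D/6-311+G(d,p), 7.8 kcal/mol at ωB97X-D/def2-SVP and 10.4 kcal/mol at ωB97M-V/def2-TZVP. As to that height, the blind forecast of 16.5 kcal/mol for the barrier in electronic energy above the separated molecules at ωB97M-V/def2-TZVP//B3LYP-D3(BJ)/def2-SVP in the gas phase lies 6.1 kcal/mol over the calculated value. Beyond the saddle point, the calculation arrives at a reaction energy in electronic energy between the separate, relaxed molecules of the two sides at ωB97M-V/def2-TZVP//B3LYP-D3(BJ)/def2-SVP in the gas phase that comes to -21.4 kcal/mol.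

What remains is how far the bonds have come at the saddle point. For this, by bond order is meant the Wiberg bond order in the IAO basis, by charge the IAO charge, at B3LYP-D3(BJ)/def2-SVP. Along the reaction coordinate, C4-C9 stands at 58% of its change in bond order at the transition state, whereas C5-C7 stands at 17% of its change in bond order. Across the pair, on average the two forming bonds stand at 37% of their change in bond order. Regarding the place of the saddle point on the path, the blind forecast that the transition state would be central does not hold: this is an early transition state.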